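The bonds to be made and broken can be read off the reaction as drawn, `COC(=O)C[N+:8](=[CH2:7])[O-:6].FC(F)(F)[CH:2]=[CH2:4]>>COC(=O)C[N:8]1[CH2:7][C@H:2](C(F)(F)F)[CH2:4][O:6]1`: C7-C2 forms, O6-C4 forms, C7-N8 drops to a single bond and C2-C4 drops to a single bond. As drawn, from left to right, this step is a 1,3-dipolar cycloaddition of a nitrone to an alkene.

On the left stands `[CH2:7]=[N+:8]([O-:6])CC(=O)OC`. Its C7 is a methylene carbon joined to N8 by the drawn double bond, and O6 is joined to N8 as well; N8 carries a formal positive charge and O6 a formal negative charge. N8 also bears the side chain, a methylene group linked to the methyl ester group. The partner is `[CH2:4]=[CH:2]C(F)(F)F`, in which C2 bears the trifluoromethyl group and C4 is a methylene end. The drawing pairs C7 with C2 and O6 with C4, so the three atoms C7, N8 and O6 and the two alkene carbons close into a ring. That ring in `COC(=O)C[N:8]1[CH2:7][C@H:2](C(F)(F)F)[CH2:4][O:6]1` has five members, read round as N8, C7, C2, C4 and O6, with the formal charges gone, the side chain still on N8 and the trifluoromethyl group still on C2, now a stereocentre. The transition state treated here is the endo one, the reference group being the trifluoromethyl group, and its reacting atoms form a ring of five atoms. What the drawing leaves open is the energy and the timing of these changes.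

Unless the sentence names something else, read every energy as electronic energy at B3LYP-D3(BJ)/def2-SVP in the gas phase and every barrier as measured from the complex of the two partners. By bond order is meant the Wiberg bond order in the IAO basis. The atoms to watch on the climb are C7 and C2, and O6 and C4. Once 50% of the stretch of the path in which the bonds change lies behind, the electronic energy at B3LYP-D3(BJ)/def2-SVP in the gas phase has come to 9.9 kcal/mol above the complex of the two partners; C7-C2 measures 2.25 Å (bond order 0.34), O6-C4 measures 2.07 Å (0.37). Where does the transition state lie? The transition state is reached at 51% of the stretch of the path in which the bonds change. How high does it stand? The calculation puts the climb at a 9.9 kcal/mol barrier at B3LYP-D3(BJ)/def2-SVP in the gas phase, in electronic energy, above the complex of the two partners. Beside it stands a 12.9 kcal/mol barrier at ωB97M-V/def2-TZVP//B3LYP-D3(BJ)/def2-SVP in the gas phase, in electronic energy, above the complex of the two partners.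

How far have the two forming bonds come at the transition state? Early or late is judged here by the bond orders: on average the two forming bonds have come 37% of their way at the transition state (early under 40%, late over 60%), which makes it early; the place on the way, in per cent of the stretch, is a second measure. Do C7-C2 and O6-C4 change together or one after the other? Along the path O6-C4 and C7-C2 change together. Which of O6-C4 and C7-C2 has come further at the transition state? O6-C4 and C7-C2 are about equally far along at the transition state. The path runs in one stage.

Beyond the transition state, the pairs to read again are C7 with C2 and O6 with C4. Once 99% of the stretch of the path in which the bonds change lies behind, the electronic energy at B3LYP-D3(BJ)/def2-SVP in the gas phase has come to 19.6 kcal/mol below the complex of the two partners; C7-C2 measures 1.65 Å (bond order 0.91), O6-C4 measures 1.53 Å (0.90). At 99% of that stretch the path is not yet at its end: the energy there lies 8.1 kcal/mol above the minimum at the product end of the path. The calculation gives a reaction energy of -27.7 kcal/mol at B3LYP-D3(BJ)/def2-SVP in the gas phase, in electronic energy, between the minima at the two ends of the path.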